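`C[C:4](=O)[C@@H:2](C)[N:9]=[C:1]=O`

A: Start at C2. It carries a methyl group, a hydrogen, the acetyl group through C4, and the isocyanate nitrogen N9. C4 holds its carbonyl oxygen and a second methyl group. N9 is double-bonded to C1, and C1 is double-bonded to its oxygen. So the acetyl carbon and the isocyanate nitrogen both sit directly on C2. The step as drawn is `C[C:4](=O)[C@@H:2](C)[N:9]=[C:1]=O>>C[C:4](=O)[N:9]1[C:1](=O)[C@@H:2]1C`.

B: Read the two sides against each other. What is different on the right?

A: Two bonds form, C2-C1 and C4-N9, and C2-C4 breaks. N9-C1 drops to a single bond. On the right the acetyl group stands on N9. C2, C1 and N9 make up a three-membered ring, and C1 keeps its oxygen as a ring carbonyl. C2 keeps its methyl group and its hydrogen.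

B: All of that in a single step of one molecule. What would one expect from the structures alone?

A: The forecaster reasoned that N9 would act as a weak nucleophile and C4 as an electrophile close by. It expected N9 to bend toward C4 as the opening motion. As C2-C4 loosened, C2 should take on carbanion character and C1 should turn strongly electrophilic. Only then should C2 swing onto C1 and close the ring.

B: And the sequence that would come from that?

A: The forecaster concluded that C4-N9 would change before C2-C1. It inferred that the path would run in two stages through one saddle: acyl transfer, then ring closure.

B: Where would the saddle sit, and how high?

A: The forecaster judged the step strongly uphill toward the three-membered ring. It reasoned that the transition state should resemble that product and lie late. The forecaster argued that breaking a carbon-carbon bond, moving an acyl group and building a small ring with no assisting partner would all have to be paid for in one barrier. It guessed a figure for that barrier.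

B: Then to the calculation. What do its energies and bond orders stand for?

A: What follows is electronic energy at B3LYP-D3(BJ)/def2-SVP in the gas phase wherever nothing else is named, with each barrier counted from the minimum at the reactant end of the path. Charges are IAO charges and bond orders are Wiberg bond orders in the IAO basis.

B: What is there to look at near the start of the stretch in which the bonds change?

A: Three contacts carry the step, each with its distance and its bond order. 4% into the stretch of the path in which the bonds change, the electronic energy at B3LYP-D3(BJ)/def2-SVP in the gas phase stands at 34.3 kcal/mol above the minimum at the reactant end of the path; C2-C1 is 2.09 Å long (bond order 0.11), C4-N9 is 2.06 Å long (0.08), C2-C4 is 1.50 Å long (0.93).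

B: Now the top of the climb. Where does it stand, and which of the two forming bonds has come further there?

A: The transition state lies at 55% of the stretch of the path in which the bonds change, and C2-C1 is further along than C4-N9 at the transition state. The blind forecast that the transition state would be late does not hold: judged by how far the bond changes have come, the transition state is central.

B: How high is that saddle?

A: The transition state carries a barrier in electronic energy above the minimum at the reactant end of the path at B3LYP-D3(BJ)/def2-SVP in the gas phase that comes to 80.7 kcal/mol. Beside it comes a barrier in electronic energy above the minimum at the reactant end of the path at ωB97M-V/def2-TZVP//B3LYP-D3(BJ)/def2-SVP in the gas phase that comes to 77.9 kcal/mol. For the height of the climb, the blind forecast of 50.0 kcal/mol for the barrier in electronic energy above the minimum at the reactant end of the path at B3LYP-D3(BJ)/def2-SVP in the gas phase came out 30.7 kcal/mol too low.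

B: Do the bonds change together or one after the other?

A: Take the two bonds at C2 to begin with. Along the path C2-C4 lags behind C2-C1. Then come the marks for each bond. C2-C1 is half changed at 42% of the stretch of the path in which the bonds change. C4-N9 is half changed at 54% of that stretch. C2-C4 is half changed at 57% of that stretch.

B: And the two forming bonds, C2-C1 and C4-N9, with the form of the whole path?

A: Turning to those two, the blind forecast that C4-N9 would change before C2-C1 along the path has the numbers leaning against it: they put C2-C1 ahead, though not by enough on every measure for a firm call. The forecast that the path would run in two stages does not hold: the path has a single stage.

B: What does the molecule look like past the saddle?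

A: The same three contacts again. 76% into the stretch of the path in which the bonds change, the electronic energy at B3LYP-D3(BJ)/def2-SVP in the gas phase stands at 69.8 kcal/mol above the minimum at the reactant end of the path; C2-C1 is 1.45 Å long (bond order 0.90), C4-N9 is 1.52 Å long (0.84), C2-C4 is 1.99 Å long (0.22). At 76% of that stretch the path is not yet at its end: the energy there lies 45.5 kcal/mol above the minimum at the product end of the path. The step has a reaction energy of 24.3 kcal/mol in electronic energy between the minima at the two ends of the path at B3LYP-D3(BJ)/def2-SVP in the gas phase.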